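The question is how high the barrier of the following step stands and what its transition state looks like: `COC(=O)C[C:5]1=[C:1](C)[CH2:3][N:2]=[N:8][CH2:7]1>>COC(=O)C[C:5]([C:1](C)=[CH2:3])=[CH2:7].[N:2]#[N:8]`.

The forecaster could see the structures, the bonds that change, the level and the medium; it could see no number of the calculation. The structures can be read directly. The ring of the starting molecule has six atoms, in the order C1, C3, N2, N8, C7 and C5. C1 and C5 share the ring carbon-carbon double bond. C1 carries a methyl group, and C5 carries a methylene group bearing the methyl ester. C3 and C7 are the two ring methylene carbons, and each is joined to one nitrogen of the double bond N8-N2. On the product side, C3-N2 and C7-N8 are lost, C3-C1 and C5-C7 rise to double bonds, C1-C5 drops to a single bond, and N8-N2 rises to the triple bond of dinitrogen.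

As drawn, from left to right, this step is a retro-Diels-Alder loss of dinitrogen from a 3,6-dihydropyridazine to a diene.

The forecaster reasoned that dinitrogen was a very stable fragment to lose and that a conjugated diene formed alongside it, so the step should be strongly exothermic. From that driving force the forecaster inferred an early transition state. The forecaster judged that the two breaking bonds would be stretched only modestly beyond a normal single bond. The forecaster thought the methyl group and the ester-bearing chain similar in their effect on the ring, so the two bonds should lengthen in near step. A small excess of stretching should fall on C7-N8, on the side nearer the ester chain. The forecaster reasoned that ring azo compounds of this kind gave up dinitrogen fairly readily, and that a six-electron transition state would help. It also judged that the alkyl substituents would alter the barrier little.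

The calculation locates a structure with a single imaginary frequency of 547i cm-1, and C3-N2 makes up 50% of the stretching of the two breaking bonds in the imaginary mode. How far have the two bonds stretched? On the methyl side stand C3-N2 at 1.50 Å at the reactant end of the path and C3-N2 at 1.84 Å at the transition state. The forecast of 2.05 Å for C3-N2 came out 0.21 Å too long. On the side of the ester chain stand C7-N8 at 1.50 Å at the reactant end of the path and C7-N8 at 1.84 Å at the transition state. The forecast of 2.08 Å for C7-N8 came out 0.24 Å too long. C3-N2 at the transition state, 1.84 Å, and C7-N8, 1.84 Å, are about the same.

The next question concerns the electrons. By bond order is meant the Wiberg bond order in the IAO basis, by charge the IAO charge, at B3LYP-D3(BJ)/def2-SVP. The two breaking bonds carry a bond order of 0.58 for C3-N2 at the transition state and a bond order of 0.58 for C7-N8. The carbon frame of the new diene shows a bond order of 1.28 for C3-C1, a bond order of 1.28 for C5-C7 and a bond order of 1.49 for C1-C5. Between the two nitrogens stands a bond order of 2.36 for N8-N2. The methylene carbon C3 has a charge of -0.19 e on C3 at the reactant end of the path and a charge of -0.22 e on C3 at the transition state. Its nitrogen neighbour N2 has a charge of -0.10 e on N2 at the reactant end of the path and a charge of -0.07 e on N2 at the transition state.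

And how does the change run along the path? Along the path the bonds change in one stage, and along the path C7-N8 and C3-N2 change together. C3-N2 has covered 40% of the way to its product bond order at the transition state, and C7-N8 has covered 40% of the way to its product bond order. On average the two breaking bonds stand at 40% of their change in bond order. As for the position of the saddle on the path, the blind forecast that the transition state would be early holds: this is an early transition state.

That leaves the energy of the step. Barriers are counted from the reactant at its lowest located minimum; unless something else is named they are given in electronic energy, in the gas phase, at ωB97M-V/def2-TZVP//B3LYP-D3(BJ)/def2-SVP. The overall change comes with a reaction energy of -35.2 kcal/mol in electronic energy between the separate, relaxed molecules of the two sides at ωB97M-V/def2-TZVP//B3LYP-D3(BJ)/def2-SVP in the gas phase. The climb itself is a barrier in electronic energy above the reactant at its lowest located minimum at ωB97M-V/def2-TZVP//B3LYP-D3(BJ)/def2-SVP in the gas phase that comes to 15.3 kcal/mol. The blind forecast of 28.0 kcal/mol for the barrier in electronic energy above the reactant at its lowest located minimum at ωB97M-V/def2-TZVP//B3LYP-D3(BJ)/def2-SVP in the gas phase came out 12.7 kcal/mol too high.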